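The step drawn as `C[C:7](C)=[C:8](N)[C:9](=[O:4])[NH:1]C>>C[C:7](C)([C:8](N)=[C:9]=[O:4])[NH:1]C` has one bond to make and one to break: N1-C7 forms and N1-C9 breaks. Reactant and product are isomers, built from the same atoms in a new connection. In `C[NH:1][C:9](=[O:4])[C:8](N)=[C:7](C)C`, N1 carries a methyl group and a hydrogen, and its bond to C9 ties it to the carbonyl carbon, which also carries O4 and is joined to C8. C8 bears an amino group and stands double-bonded to C7, and C7 carries two methyl groups. C7 thus starts with three neighbours, the two methyl carbons and C8. In `C[NH:1][C:7](C)(C)[C:8](N)=[C:9]=[O:4]`, N1 is attached to C7, which now has four single bonds: to the two methyl groups, to N1 and to C8. N1 keeps its methyl group and its hydrogen, and no bond to hydrogen changes. Two further bonds change as drawn: C8-C7 drops to a single bond and C9-C8 rises to a double bond. C9-O4 is drawn double on both sides, and C9 ends with double bonds to both C8 and O4. N1 travels from C9 to C7 across C8. At the transition state the atoms N1, C7, C8 and C9 make up a ring of four, with C9-O4 outside it.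

Four questions stand open. Does an intermediate lie on the way? How high is the barrier for this shift? Where on the path does the transition state lie? And do N1-C7 and N1-C9 change together or one after the other?

Throughout, barriers are counted from the minimum at the reactant end of the path; unless something else is named they are given in electronic energy, in the gas phase, at B3LYP-D3(BJ)/def2-SVP. For the bonds, the bond orders are of Wiberg's kind, in the IAO basis. On the first question, the path has a single stage. What there is to watch are the two distances from N1, one to C7 and one to C9, and the bond order of each. 25% into the stretch of the path in which the bonds change, the electronic energy at B3LYP-D3(BJ)/def2-SVP in the gas phase stands at 32.5 kcal/mol above the minimum at the reactant end of the path; N1-C7 is 2.59 Å long (bond order 0.04), N1-C9 is 1.43 Å long (1.02).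

The next place to look is the top of the climb. The transition state comes at 52% of the stretch of the path in which the bonds change. In the calculation, crossing it takes a 57.2 kcal/mol barrier in electronic energy above the minimum at the reactant end of the path at B3LYP-D3(BJ)/def2-SVP in the gas phase. Beside it stands a 57.4 kcal/mol barrier in electronic energy above the minimum at the reactant end of the path at ωB97M-V/def2-TZVP//B3LYP-D3(BJ)/def2-SVP in the gas phase. Judged by how far the bond changes have come, the transition state is central. Which of the two nitrogen bonds has come further at this saddle point? At the transition state, N1-C7 is further along than N1-C9. Bond by bond, N1-C7 is half changed at 52% of the stretch of the path in which the bonds change, and N1-C9 is half changed at 64% of that stretch.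

Beyond the saddle point, the same two distances remain the ones to read. 75% into the stretch of the path in which the bonds change, the electronic energy at B3LYP-D3(BJ)/def2-SVP in the gas phase stands at 39.9 kcal/mol above the minimum at the reactant end of the path; N1-C7 is 1.51 Å long (bond order 0.91), N1-C9 is 1.85 Å long (0.44). At 75% of that stretch the path is not yet at its end: the energy there lies 7.2 kcal/mol above the minimum at the product end of the path. The step has a reaction energy in electronic energy between the minima at the two ends of the path at B3LYP-D3(BJ)/def2-SVP in the gas phase that comes to 32.7 kcal/mol.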